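In `C[N-:8][N+:2]#[C:6]C(F)(F)F` a methyl group sits on N8 and a trifluoromethyl group on C6, with N2 between the two; N8 carries the formal negative charge and N2 the positive one. In `c1coc([CH:7]=[O:5])n1` the carbonyl carbon C7 bears one hydrogen and an oxazole ring, attached through the ring carbon that lies between the ring oxygen and the ring nitrogen, and O5 is the carbonyl oxygen. The step as drawn is `C[N-:8][N+:2]#[C:6]C(F)(F)F.c1coc([CH:7]=[O:5])n1>>C[N:8]1[N:2]=[C:6](C(F)(F)F)[O:5][C@@H:7]1c1ncco1`. The step drawn here, read from left to right, is a 1,3-dipolar cycloaddition of a nitrile imine to a carbonyl group. Two bonds form, C6-O5 and N8-C7, and a ring of five atoms closes, in which O5-C7 drops to a single bond, N2-C6 drops from a triple to a double bond and the formal charges are gone.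

How high is the barrier of this step? Which kind of energy is quoted, and from which point does the count begin? What follows is electronic energy at ωB97M-V/def2-TZVP on geometries from B3LYP-D3(BJ)/def2-SVP in the gas phase wherever nothing else is named, with each barrier counted from the separated molecules. The saddle point then stands at a barrier of 6.3 kcal/mol in electronic energy above the separated molecules at ωB97M-V/def2-TZVP//B3LYP-D3(BJ)/def2-SVP in the gas phase.

The next kind of energy brings a barrier of 7.3 kcal/mol in electronic energy with zero-point energy above the separated molecules at ωB97M-V/def2-TZVP//B3LYP-D3(BJ)/def2-SVP in the gas phase. Going from electronic energy to electronic energy with zero-point energy at B3LYP-D3(BJ)/def2-SVP in the gas phase moves the barrier, counted from the separated molecules, by 1.0 kcal/mol, which counts as about the same. The quantity after that is the heat taken up at constant pressure on passing from the starting molecules to the transition state. For this saddle point the calculation arrives at a barrier of 6.9 kcal/mol in enthalpy above the separated molecules at ωB97M-V/def2-TZVP//B3LYP-D3(BJ)/def2-SVP in the gas phase. Going from electronic energy to enthalpy at B3LYP-D3(BJ)/def2-SVP in the gas phase moves the barrier, counted from the separated molecules, by 0.6 kcal/mol, which counts as about the same. Free energy comes next, and here the saddle point carries a barrier of 20.9 kcal/mol in free energy (harmonic, 1 atm) above the separated molecules at ωB97M-V/def2-TZVP//B3LYP-D3(BJ)/def2-SVP in the gas phase. Going from electronic energy to free energy (harmonic, 1 atm) at B3LYP-D3(BJ)/def2-SVP in the gas phase raises the barrier, counted from the separated molecules, by 14.6 kcal/mol. The treatment of low modes after Grimme gives a barrier of 21.5 kcal/mol in free energy (low modes after Grimme, 1 atm) above the separated molecules at ωB97M-V/def2-TZVP//B3LYP-D3(BJ)/def2-SVP in the gas phase. With the harmonic treatment, the other standard state gives a barrier of 19.0 kcal/mol in free energy (harmonic, 1 M) above the separated molecules at ωB97M-V/def2-TZVP//B3LYP-D3(BJ)/def2-SVP in the gas phase. That standard state with low modes after Grimme gives a barrier of 19.6 kcal/mol in free energy (low modes after Grimme, 1 M) above the separated molecules at ωB97M-V/def2-TZVP//B3LYP-D3(BJ)/def2-SVP in the gas phase.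

From where, then, is the barrier counted? Counted from the complex of the two partners the barrier in electronic energy at B3LYP-D3(BJ)/def2-SVP in the gas phase is 8.0 kcal/mol higher than counted from the separated molecules. Keep basis-set superposition in mind: with a double-zeta basis, partners that sit close use each other's basis functions, so the complex and the saddle point both come out a few kcal/mol too low relative to the separated molecules. The count repeated from that second zero places the saddle point at a barrier of 10.7 kcal/mol in electronic energy above the complex of the two partners at ωB97M-V/def2-TZVP//B3LYP-D3(BJ)/def2-SVP in the gas phase. The same zero serves for the enthalpy, with a barrier of 9.9 kcal/mol in enthalpy above the complex of the two partners at ωB97M-V/def2-TZVP//B3LYP-D3(BJ)/def2-SVP in the gas phase. In free energy the complex as zero yields a barrier of 12.9 kcal/mol in free energy (harmonic, 1 atm) above the complex of the two partners at ωB97M-V/def2-TZVP//B3LYP-D3(BJ)/def2-SVP in the gas phase.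

The path ends at the ring drawn on the right. The step has a reaction energy in electronic energy between the minima at the two ends of the path at B3LYP-D3(BJ)/def2-SVP in the gas phase that comes to -42.9 kcal/mol. The path shows a reaction energy in electronic energy between the minima at the two ends of the path at ωB97M-V/def2-TZVP//B3LYP-D3(BJ)/def2-SVP in the gas phase that comes to -53.0 kcal/mol.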